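How far along its path does the saddle point of this step lie, and where does that place the step among others of its class? The ring of atoms in which the bonds change belongs to the reaction `[CH:3]#[N+:5][NH-:1].COc1ccc([C:2]#[CH:6])cc1>>COc1ccc(-[c:2]2[cH:3][n:5][nH:1][cH:6]2)cc1`, and at the saddle point its five reacting atoms are C3, C2, C6, N1 and N5. The step drawn here, read from left to right, is a 1,3-dipolar cycloaddition of a nitrile imine to an alkyne. One reactant is `[CH:3]#[N+:5][NH-:1]`, a chain of three heavy atoms: C3 carries one hydrogen and is joined by a triple bond to N5, and N5 is joined by a single bond to N1, which also carries one hydrogen. The formal charges are drawn as plus on N5 and minus on N1. The other reactant is `COc1ccc([C:2]#[CH:6])cc1`, a terminal alkyne: C2 and C6 are joined by a triple bond, C6 carries one hydrogen, and C2 carries a phenyl ring. That phenyl ring bears a methoxy group para to the alkyne. At the reacting atoms, C3, N1 and C6 each bear a hydrogen, N5 bears no substituent, and the methoxyphenyl group on C2 is the one substituent other than hydrogen. Two bonds form: C3-C2 joins the carbon end of the nitrile imine to the alkyne carbon that bears the aryl group, and N1-C6 joins the nitrogen end to the alkyne carbon that bears hydrogen. In the product ring written with localised bonds, C3-N5 drops to a double bond and C2-C6 drops to a double bond. N5-N1 is drawn single on both sides. The product is `COc1ccc(-[c:2]2[cH:3][n:5][nH:1][cH:6]2)cc1`, a five-membered ring with N5 and N1 as neighbours. Read around that ring, the atoms stand as C2, C3, N5, N1, C6. C2 keeps the aryl group and lies between C3 and C6, each with its hydrogen. N1 keeps its hydrogen, N5 carries none, no hydrogen moves, and the product is drawn with no formal charges.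

How far a bond has come means the share that it has made of its change in Wiberg bond order between the path's two ends; energies are electronic, at B3LYP-D3(BJ)/def2-SVP, in the gas phase, counted from the complex of the two partners. 12.2 kcal/mol is the barrier, -103.8 kcal/mol the reaction energy. At the saddle point C3-C2 measures 2.33 Å (bond order 0.23) and N1-C6 measures 2.39 Å (bond order 0.22). There the two forming bonds have come 17% of their way on the mean; in its class, 149 steps computed alike, the median is 15% and eight of ten lie between 13% and 17%: this step lies at the upper edge of that span, within a point of its end. Halved at the median of their reaction energies, -107.9 kcal/mol, these steps show a median of 14% at the saddle points of the more downhill half and of 16% in the other half: 2 points apart, the more downhill half the less far along, but step by step the tie is weak (a correlation of +0.44 between reaction energy and progress; under +0.50): in this class the two halves do not part clearly; this step is of the less downhill half. Three classes, computed alike and ordered by their median reaction energies, each with that median and, behind it, the median of how far the bonds have come at its saddle points: this step's class, 149 steps: -107.9 kcal/mol, 15%; a 1,3-dipolar cycloaddition of an azide to an alkene, 434 steps: -21.0 kcal/mol, 35%; a 1,5-shift of an acyl group between the two oxygens of an enol ester of a 1,3-dicarbonyl compound, 73 steps: +0.3 kcal/mol, 50%. Within 2 points of the median of this step's class: there lie eight of ten or more of its steps, and so much a next step of the class has to allow for.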